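What changes between the two sides of this step, atom by atom?

Begin by reading the groups off the drawing, `CC(=O)[C:3]#[N+:1][N-:6]C.Cl[C:5]#[CH:2]>>CC(=O)[c:3]1[n:1][n:6](C)[cH:2][c:5]1Cl`: on the left, the nitrile imine `C[N-:6][N+:1]#[C:3]C(C)=O` has an acetyl group on C3 and a methyl group on N6, and the alkyne `[CH:2]#[C:5]Cl` has a chlorine on C5 and a hydrogen on C2.

As drawn, from left to right, this step is a 1,3-dipolar cycloaddition of a nitrile imine to an alkyne.

In the nitrile imine, C3 and N6 are the two ends of a three-atom chain with N1 in the middle. N1 carries a formal plus charge, N6 carries a formal minus charge, and C3-N1 is drawn as a triple bond. In the alkyne, C5-C2 is the triple bond.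

On the right stands a single molecule, `CC(=O)[c:3]1[n:1][n:6](C)[cH:2][c:5]1Cl`, a five-membered ring of three carbons and two nitrogens. Two bonds are new there. C3-C5 joins the carbon bearing the acetyl group to the carbon bearing the chlorine, and N6-C2 joins the nitrogen bearing the methyl group to the carbon bearing the hydrogen. In the drawn ring a double bond joins C3 to N1, and a double bond joins C5 to C2. The formal charges on N1 and N6 are gone as well.

The level is B3LYP-D3(BJ)/def2-SVP in the gas phase, for geometries and harmonic frequencies too; each reaction energy is the difference between the separate, relaxed molecules of the two sides: what the product side has, less what the reactant side has; in this class two molecules become one; 298.15 K, every species an ideal gas at 1 atm. For this step the calculation gives a reaction energy of -115.9 kcal/mol in electronic energy and of -97.4 kcal/mol in free energy: its correction is +18.5 kcal/mol. Two molecules end as one, so free motion has turned into vibration: the entropy term alone comes to +14.5 kcal/mol; the rest of the correction, +4.0 kcal/mol, is zero-point energy and thermal enthalpy. Class aside, over 22,021 computed steps in which two molecules become one, none larger than 28 non-hydrogen atoms, +18.1 kcal/mol is the median correction, and from +16.1 kcal/mol to +19.7 kcal/mol lie four in five; for a step whose class is not counted, that gives: electronic reaction energy plus 18.1 kcal/mol, margin 2.0 kcal/mol. That margin comes from the classes counted, most of them cycloadditions, and does not hold for every class: many steps that join two molecules add only about 15 kcal/mol. In this class by itself 384 steps are counted: a median correction of +20.0 kcal/mol, with four in five from +18.5 kcal/mol to +21.5 kcal/mol; this step's own correction lies at the lower end of that range. With the class known, add 20.0 kcal/mol to a further step's electronic reaction energy to get the one in free energy, with a margin of 1.5 kcal/mol (how far that range reaches from its median); such a margin covers the correction alone and says nothing of how accurate either reaction energy is. This step by the coarser rule: -97.8 kcal/mol, against -97.4 kcal/mol from the calculation, a gap of 0.4 kcal/mol, inside that rule's margin of 2.0 kcal/mol. The class's rule yields -115.9 kcal/mol plus 20.0 kcal/mol, that is -95.9 kcal/mol, and leaves 1.5 kcal/mol to the computed -97.4 kcal/mol: inside the class's margin of 1.5 kcal/mol; of the two the rule by the count of molecules lands nearer.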